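`O=[C:2]=[CH:8]F.Clc1ccccc1[CH:6]=[O:7]`

Fluorine and hydrogen sit on C8, the end carbon of the ketene `O=[C:2]=[CH:8]F`. Its other carbon, C2, carries no substituent at all: it has one double bond to C8 and one to its own oxygen. This partner is fluoroketene. The other partner is `Clc1ccccc1[CH:6]=[O:7]`, an aromatic aldehyde. Its carbonyl carbon C6 carries a hydrogen and an aryl ring, and O7 is the carbonyl oxygen on C6. The aryl ring has a chlorine on the ring carbon next to the one attached to C6, the ortho position, and hydrogens on its other carbons. This partner is ortho-chlorobenzaldehyde.

The whole change, labels on, is `O=[C:2]=[CH:8]F.Clc1ccccc1[CH:6]=[O:7]>>O=[C:2]1[C@@H:8](F)[C@H:6](c2ccccc2Cl)[O:7]1`. In this step C8-C6 forms, C2-O7 forms, C8-C2 drops to a single bond and C6-O7 drops to a single bond.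

The product `O=[C:2]1[O:7][C@@H:6](c2ccccc2Cl)[C@@H:8]1F` is a beta-lactone, a four-membered ring of three carbons and one oxygen. Going round it: C2, C8, C6, O7, and back to C2. C2 is now the lactone carbonyl carbon and still has its own oxygen outside the ring, so the ring oxygen O7 and the carbonyl oxygen both sit on C2. C8 stands next to the carbonyl and still bears its fluorine and hydrogen. C6 still bears its hydrogen and the ortho-chlorophenyl ring, and it is the ring carbon attached to O7. The chlorine stays on the aryl ring, outside the lactone. As drawn, the carbon-fluorine bond, the carbon-chlorine bond and the aryl ring are the same on both sides of the arrow. C8 and C6 are both stereocentres in the product as drawn.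

This reaction's class has a card, which rests on 40 reactions of our own computing; each is, as drawn, a [2+2] cycloaddition of a ketene with a carbonyl compound to a beta-lactone, and has a path that joins its two ends; all of them pair a monosubstituted ketene with an aromatic aldehyde; the same holds of this reaction, which is not one of them. Energies are electronic energies at ωB97M-V/def2-TZVP//B3LYP-D3(BJ)/def2-SVP in the gas phase; a barrier counts from the separated molecules. From 12.4 kcal/mol to 24.0 kcal/mol run the middle eight tenths of the card's barriers; their median, 19.0 kcal/mol, is what the card estimates for this reaction. Tried on its own members, each left out in turn, the median of the others misses the calculated barrier by 3.7 kcal/mol on the mean; 30% of these estimates lie within two kcal/mol. Calculated, this reaction's barrier is 10.0 kcal/mol. This barrier lies under the lower end of the span in which eight of ten of the card's barriers lie. The estimate missed by 9.0 kcal/mol, too high; that is larger than the card's mean error of 3.7 kcal/mol. At the saddle point, for C8-C6 the card's middle eight tenths run from 2.45 Å to 2.60 Å; the median of all, 2.54 Å, is the estimate; the calculated length, 2.60 Å, lies 0.06 Å from it; for C2-O7 the card's middle eight tenths run from 1.62 Å to 1.78 Å; the median of all, 1.70 Å, is the estimate; the calculated length, 1.75 Å, lies 0.05 Å from it. Of the two forming bonds, estimate and calculation have the same one as the longer: C8-C6. By how far its bonds have changed, this is an early transition state.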